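`C[C:2](=[CH2:6])[CH-:9][N+:5](c1ccccc1F)=[CH2:4]`

C4-C6 is the bond that has to be made in `C[C:2](=[CH2:6])[CH-:9][N+:5](c1ccccc1F)=[CH2:4]>>C[C:2]1=[CH:9][N:5](c2ccccc2F)[CH2:4][CH2:6]1`. The step drawn here, read from left to right, is a 1,5-electrocyclisation of a C-vinyl azomethine ylide.

What does the reactant `[CH2:6]=[C:2](C)[CH-:9][N+:5](=[CH2:4])c1ccccc1F` carry at its reacting atoms? C6 is the methylene end of the double bond C2-C6, and C2 also bears a methyl group. A single bond joins C2 to C9, a carbon with one hydrogen and the formal negative charge. C9 is bonded to N5, which holds the formal positive charge and a fluorophenyl group, its fluorine ortho to the nitrogen. N5 is double-bonded to C4, the other methylene end.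

Which of the remaining bonds have to change? C2-C6 drops to a single bond, C9-C2 rises to a double bond, and N5-C4 drops to a single bond.

What is new in the product `C[C:2]1=[CH:9][N:5](c2ccccc2F)[CH2:4][CH2:6]1`? C4-C6 closes a five-membered ring of C2, C9, N5, C4 and C6, and the two formal charges are gone.

Both barriers are electronic energies in the gas phase, counted from the reactant at its lowest located minimum, on geometries from B3LYP-D3(BJ)/def2-SVP. This step's barrier reads 8.7 kcal/mol at B3LYP/def2-SVP and 8.1 kcal/mol at B3LYP-D3(BJ)/def2-SVP, a move by -0.6 kcal/mol. The class's own record, 102 steps computed alike: a median move of -0.5 kcal/mol, eight of ten from -1.0 kcal/mol to +0.1 kcal/mol: this step lies inside that span. In the median the class hardly moves, by -0.5 kcal/mol: what matters is the allowance; the barrier at B3LYP-D3(BJ)/def2-SVP of a next step computed alike is estimated by its barrier at B3LYP/def2-SVP with the class's median added, give or take 0.6 kcal/mol: in the class itself that held for eight of ten or more of the steps. Left as it stands, this step's 8.7 kcal/mol at B3LYP/def2-SVP lies 0.6 kcal/mol from its barrier at B3LYP-D3(BJ)/def2-SVP; adding the median gives 8.2 kcal/mol and leaves 0.1 kcal/mol: within the allowance. This step is not among the 102 steps counted.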